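Which groups sit on or next to the reacting atoms? The step as drawn is `C[CH:4]=[N+:2]=[N-:8].COC(=O)C1=CC(=O)[CH:7]=[CH:3]C1=O>>COC(=O)C1=CC(=O)[C@@H:7]2[N:8]=[N:2][C@H:4](C)[C@@H:3]2C1=O`.

As drawn, from left to right, this step is a 1,3-dipolar cycloaddition of a diazo compound to an alkene.

What does the diazo compound carry? Its reacting chain is C4, N2, N8. A methyl group and one hydrogen sit on C4. N2 bears a formal positive charge and N8 a formal negative charge.

What stands at the other partner's reacting atoms? This molecule is a six-membered ring with two ring carbonyl groups, and the reacting double bond is C3-C7. C3 and C7 each bear one hydrogen, and each stands next to a ring carbonyl carbon. The two ends differ one atom further out: the carbonyl beside C3 is attached to the ring carbon bearing the methyl ester group, and the carbonyl beside C7 is attached to a ring carbon bearing hydrogen.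

Which bonds are new on the product side? C4-C3 forms, and N8-C7 forms.

Which drawn bonds are gone? C4-N2 drops to a single bond, and C3-C7 drops to a single bond. No bond is lost outright in the drawing.

What stands on the product side? There is one molecule, `COC(=O)C1=CC(=O)[C@@H:7]2[N:8]=[N:2][C@H:4](C)[C@@H:3]2C1=O`. A five-membered ring of C3, C4, N2, N8 and C7 shares the C3-C7 bond with the six-membered ring. The formal charges on N2 and N8 are gone, and C3, C4 and C7 are each drawn as stereocentres.

The class is one in which two molecules become one; the geometries, the harmonic frequencies and the energies all come from one level, B3LYP-D3(BJ)/def2-SVP in the gas phase; each reaction energy is the difference between the separate, relaxed molecules of the two sides: what the product side has, less what the reactant side has. This step's reaction energy: -28.9 kcal/mol in electronic energy, -24.5 kcal/mol with zero-point energy; the correction is +4.4 kcal/mol. The correction is a change in zero-point energy, the energy that every vibration keeps even at absolute zero: two molecules end as one, so free motion has turned into further vibrations, and the product side holds more zero-point energy. Across all classes, over 22,029 computed steps in which two molecules become one (none larger than 28 non-hydrogen atoms), the median correction is +4.5 kcal/mol, four in five from +3.4 kcal/mol to +5.6 kcal/mol; for a step whose class is not counted, that gives: electronic reaction energy plus 4.5 kcal/mol, margin 1.1 kcal/mol. That margin comes from the classes counted, most of them cycloadditions, and holds less often outside them. In this class by itself 719 steps are counted: a median correction of +4.9 kcal/mol, with four in five from +4.1 kcal/mol to +5.6 kcal/mol; this step's own correction lies inside that range. On a further step of the class the estimate of the reaction energy with zero-point energy is its electronic reaction energy plus 4.9 kcal/mol, give or take 0.8 kcal/mol, as far as that range reaches from the median; what the margin covers is the correction's spread, not the error of a reaction energy. This step by the coarser rule: -24.4 kcal/mol, against -24.5 kcal/mol from the calculation, a gap of 0.1 kcal/mol, inside that rule's margin of 1.1 kcal/mol. Worked with the class's median, -28.9 kcal/mol plus 4.9 kcal/mol comes to -24.0 kcal/mol, 0.5 kcal/mol from the computed -24.5 kcal/mol, inside the class's margin of 0.8 kcal/mol; here the coarser rule comes nearer.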